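`C[C:9](=[O:5])[C@@H:6](c1ccncc1)[SiH3:4]>>C/[C:9]([O:5][SiH3:4])=[CH:6]\c1ccncc1`

`C[C:9](=[O:5])[C@H:6](C(F)F)[SiH3:4]>>C/[C:9]([O:5][SiH3:4])=[CH:6]\C(F)F`

The pair shown is made of two reactions of a single class: from left to right as drawn, a 1,3-shift of a silyl group from carbon to oxygen each time.

Both reactions share one frame on the left-hand side: a methyl ketone whose carbonyl carbon C9 is double-bonded to O5 and single-bonded to C6, with C6 bearing a silyl group through Si4. In the 4-pyridyl member the remaining substituent on C6, besides hydrogen, is a 4-pyridyl ring; in the difluoromethyl member it is a difluoromethyl group. The right-hand side of each reaction is an enol silyl ether: Si4 is bonded to O5, and O5 to C9, which is double-bonded to C6. The bond Si4-O5 is new on the right-hand side, and Si4-C6 is gone. C6-C9 rises to a double bond, and C9-O5 drops to a single bond. The one group that is changed from member to member stands on C6 on both sides: on the left-hand side on the carbon that holds Si4, on the right-hand side on an alkene carbon that carries a hydrogen. C6 is an atom whose bonds change, so the group sits directly on such an atom. Its remaining atoms lie beyond C6: the two fluorines on the carbon bonded to C6, and the ring nitrogen opposite the ring carbon bonded to C6.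

Two reaction energies within 1.0 kcal/mol of each other are too close to call; otherwise the more negative one is named as the lower; the same structures, those optimised in the gas phase, are used in both media; the level B3LYP-D3(BJ)/def2-SVP and electronic energy are common to the four reaction energies; for both members the reaction energy is taken between the reactant and the product, each at its lowest located minimum, right-hand side less left-hand side. Taken in the gas phase, the reaction energy is -8.5 kcal/mol in the 4-pyridyl member's case and -5.1 kcal/mol in the difluoromethyl member's, so that the 4-pyridyl member lies 3.4 kcal/mol lower. In a conductor-like polarizable continuum model of toluene the reaction energy of the 4-pyridyl member is -7.4 kcal/mol and that of the difluoromethyl member -4.2 kcal/mol, so that the 4-pyridyl member lies 3.2 kcal/mol lower. The difluoromethyl member's reaction energy less the 4-pyridyl member's equals the energy of an exchange on paper, in which the difluoromethyl member's reaction runs forwards and the 4-pyridyl member's backwards. From the gas phase to the conductor-like model of toluene, +1.1 kcal/mol is the shift of the 4-pyridyl member's reaction energy and +0.9 kcal/mol that of the difluoromethyl member's; the difference was +3.4 kcal/mol and becomes +3.2 kcal/mol: a change of 0.2 kcal/mol. The count for this class covers 196 pairs built from 185 reactions: a reaction energy shifts by 1.0 kcal/mol in the median, a difference by 0.2 kcal/mol (sizes only); eight in ten differences change by 0.4 kcal/mol at most; a lower member can be named in the gas phase in 145 pairs: in the conductor-like model of toluene the same member is lower in 143, the other in none, and the call is too close in 2; this pair was itself counted. For a pair of the class that was not counted, estimate the difference in the conductor-like model of toluene by the one in the gas phase; eight times out of ten the two lie within 0.4 kcal/mol; in 143 of the 145 ranked pairs the lower member stays the same; the 0.2 kcal/mol of a difference compares with 1.0 kcal/mol for a reaction energy on its own: at least double; the 0.4 kcal/mol reflects how the differences scatter, not how accurate the continuum model is. This pair: a change of 0.2 kcal/mol in the difference, within the 0.4 kcal/mol that covers eight pairs in ten; in the gas phase as in the conductor-like model of toluene, the lower reaction energy belongs to the 4-pyridyl member.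

How often such an estimate holds was counted on some computed cases of the class; for further cases it may hold less often.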